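`Fc1cccc([C:4]#[N+:3][O-:1])c1.C[C:2]1=[CH:7]C1`

What happens to the atoms when this nitrile oxide meets this methylcyclopropene, and how high is the barrier between them?

The ring of atoms in which the bonds change runs O1, N3, C4, C2, C7 and back to O1, and the reaction as drawn labels each of them: `Fc1cccc([C:4]#[N+:3][O-:1])c1.C[C:2]1=[CH:7]C1>>C[C@@:2]12C[C@@H:7]1[O:1][N:3]=[C:4]2c1cccc(F)c1`. The step drawn here, read from left to right, is a 1,3-dipolar cycloaddition of a nitrile oxide to an alkene.

Take the two molecules in turn. The nitrile oxide is `Fc1cccc([C:4]#[N+:3][O-:1])c1`. A benzene ring bears a fluorine and, meta to it, the carbon C4. C4 carries a triple bond to N3, and N3 carries O1. As drawn, N3 has a formal positive charge and O1 a formal negative one. The other molecule is the cyclopropene `C[C:2]1=[CH:7]C1`: three carbons in a ring, with a double bond between C2 and C7 and a methylene carbon joined to both. C2 bears a methyl group and C7 a hydrogen.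

So the four atoms that meet carry different things: C4 the fluorophenyl ring, O1 nothing beyond N3, C2 the methyl group, C7 its hydrogen. Two bonds form, C4-C2 and O1-C7. In the same step, C4-N3 drops from a triple to a double bond, and C2-C7 drops to a single bond. At the saddle point, the reacting atoms form a ring of five atoms.

The product is `C[C@@:2]12C[C@@H:7]1[O:1][N:3]=[C:4]2c1cccc(F)c1`. Its new ring runs through O1, N3, C4, C2 and C7 and shares the C2-C7 bond with the three-membered ring. C2 now bears four carbons, C7 bears O1, and the formal charges on N3 and O1 are gone.

B3LYP-D3(BJ)/def2-SVP, gas phase, for energies, geometries and harmonic frequencies alike; in this class two molecules meet at the saddle point, and both barriers count from the separated molecules. Added here is the change in zero-point energy, the energy that a molecule's vibrations keep even at absolute zero. In electronic energy 7.8 kcal/mol, with zero-point energy 8.6 kcal/mol: this reaction's correction comes to +0.8 kcal/mol. In the 1,460 reactions counted for this class the median correction is +0.8 kcal/mol, four in five from +0.2 kcal/mol to +1.2 kcal/mol. For a further reaction of the class: its electronic barrier plus 0.8 kcal/mol, margin 0.6 kcal/mol: enough in at least four of five counted reactions. For this reaction the sum is 8.6 kcal/mol, the computed barrier 8.6 kcal/mol: a gap of 0.0 kcal/mol, inside the margin.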